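`Clc1cccc([C:3]#[N+:4][O-:1])c1.[CH:9]#[CH:6]`

When one halogen on the group at C3 changes its element or its place on the phenyl ring, how far does the barrier of the ring closure with ethyne move, and which other computed quantity differs from member to member alongside it?

The case is best read from one member, the 3-chlorophenyl one, drawn in full as `Clc1cccc([C:3]#[N+:4][O-:1])c1.[CH:9]#[CH:6]>>Clc1cccc(-[c:3]2[n:4][o:1][cH:6][cH:9]2)c1`. The first reactant, `[O-:1][N+:4]#[C:3]c1cccc(Cl)c1`, holds the chain of C3, N4 and O1, with a triple bond between C3 and N4, a positive formal charge on N4 and a negative formal charge on O1. The second reactant, `[CH:9]#[CH:6]`, brings C9 and C6, joined by a triple bond. Two bonds form: C3-C9 and O1-C6. The product, `Clc1cccc(-[c:3]2[cH:9][cH:6][o:1][n:4]2)c1`, therefore contains a new ring of five atoms, running C3, N4, O1, C6, C9. The triple bonds drawn in the two reactants are gone from that ring, and no atom leaves. At the transition state of every member, the reacting atoms form a ring of five atoms.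

What varies lies outside that ring. The 3-fluorophenyl member, `[O-:1][N+:4]#[C:3]c1cccc(F)c1`, exchanges chlorine for fluorine at the same ring position. In the 4-fluorophenyl member, `[O-:1][N+:4]#[C:3]c1ccc(F)cc1`, the fluorine stands opposite the ring carbon that carries C3, three ring bonds away from it. In the 2-chlorophenyl member, `[O-:1][N+:4]#[C:3]c1ccccc1Cl`, the chlorine sits on the ring carbon directly beside the one that carries C3. The 3-chlorophenyl and 3-fluorophenyl members have their halogen two ring bonds from that carbon. The four members can thus be sorted in two ways: by place, into three groups, with the 3-chlorophenyl and 3-fluorophenyl members sharing one; and by element, into a chlorine pair and a fluorine pair. The reacting atoms are alike throughout. Do members that share a place share a barrier? Do members that share an element?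

Energies are needed from this point on. Here the level is ωB97M-V/def2-TZVP//B3LYP-D3(BJ)/def2-SVP in the gas phase, energies are told in electronic energy and a barrier is measured from the separated molecules, save where something else is named. Computed for the four structures, in rising order of the barrier in electronic energy above the separated molecules at ωB97M-V/def2-TZVP//B3LYP-D3(BJ)/def2-SVP in the gas phase: the 3-chlorophenyl member, 14.3 kcal/mol, and the 3-fluorophenyl member, 14.3 kcal/mol, and the 4-fluorophenyl member, 14.4 kcal/mol, and the 2-chlorophenyl member, 14.8 kcal/mol, about the same. Taken as a whole, the four barriers span a range of 0.5 kcal/mol between the lowest and the highest value of the barrier in electronic energy above the separated molecules at ωB97M-V/def2-TZVP//B3LYP-D3(BJ)/def2-SVP in the gas phase in the series. The method that supplied the optimised structures has barriers of its own, and these span a range of 0.6 kcal/mol between the lowest and the highest value of the barrier in electronic energy above the separated molecules at B3LYP-D3(BJ)/def2-SVP in the gas phase in the series. What lies behind any of these values remains an open question in this discussion, and the account from here on stays with what can be set side by side.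

The first quantity to place beside the barriers is the energy of the whole reaction. Does it differ from member to member, and by how much? Ring closure in the first structure comes with a reaction energy for the 3-chlorophenyl member of -85.9 kcal/mol in electronic energy between the separate, relaxed molecules of the two sides at ωB97M-V/def2-TZVP//B3LYP-D3(BJ)/def2-SVP in the gas phase. Exchanging the halogen at that position brings a reaction energy for the 3-fluorophenyl member of -85.7 kcal/mol in electronic energy between the separate, relaxed molecules of the two sides at ωB97M-V/def2-TZVP//B3LYP-D3(BJ)/def2-SVP in the gas phase. Moving fluorine to the position opposite gives a reaction energy for the 4-fluorophenyl member of -85.4 kcal/mol in electronic energy between the separate, relaxed molecules of the two sides at ωB97M-V/def2-TZVP//B3LYP-D3(BJ)/def2-SVP in the gas phase. With chlorine on the neighbouring ring carbon, the calculation arrives at a reaction energy for the 2-chlorophenyl member of -84.4 kcal/mol in electronic energy between the separate, relaxed molecules of the two sides at ωB97M-V/def2-TZVP//B3LYP-D3(BJ)/def2-SVP in the gas phase.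

The second quantity is the geometry of the saddle point, and a third, its charge distribution, comes after it. The bond orders are of Wiberg's kind, in the IAO basis and the charges are IAO charges, at B3LYP-D3(BJ)/def2-SVP. Where on the path does the saddle point stand? In the calculation, the transition state is early in all four members. What separates the two reacting ends in each structure? The optimised geometries have C3-C9 at 2.22 Å and O1-C6 at 2.35 Å at the transition state of the 3-chlorophenyl member, and C3-C9 at 2.22 Å and O1-C6 at 2.35 Å at the transition state of the 3-fluorophenyl member. The remaining pair of structures shows C3-C9 at 2.21 Å and O1-C6 at 2.34 Å at the transition state of the 4-fluorophenyl member, and C3-C9 at 2.20 Å and O1-C6 at 2.33 Å at the transition state of the 2-chlorophenyl member.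

Do the charges at the reacting atoms differ between the members as well? Two atoms serve as probes here, one from each reactant: O1, which carries the negative formal charge as drawn, and C9, the partner of C3 in the new ring. The computed distribution has -0.30 e on O1 at the transition state of the 3-chlorophenyl member, beside -0.22 e on C9. The fluorine analogue at that ring position carries -0.30 e on O1 at the transition state of the 3-fluorophenyl member, beside -0.22 e on C9. Fluorine opposite the carbon bearing C3 gives -0.30 e on O1 at the transition state of the 4-fluorophenyl member, beside -0.23 e on C9. Chlorine on the neighbouring ring carbon gives -0.29 e on O1 at the transition state of the 2-chlorophenyl member, beside -0.22 e on C9.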